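Notes to self, starting with who sits where: the selenium carries a methyl group and an oxygen, and the alkene carbon next to its methylene neighbour carries a para-bromophenyl ring. The step as drawn is `C[Se@@:3]([CH2:9][C:2](c1ccc(Br)cc1)=[CH2:8])=[O:4]>>C[Se:3][O:4][CH2:8][C:2](c1ccc(Br)cc1)=[CH2:9]`. As drawn, from left to right, this step is a [2,3]-sigmatropic rearrangement of an allylic sulfoxide or selenoxide (the Mislow-Evans type). Left side: an allylic selenoxide. Se3 holds the methyl group, O4 through a double bond, and the methylene carbon C9, and it is drawn as a stereocentre. C9 is attached to C2, which is double-bonded to the terminal methylene carbon C8, and the aryl ring sits on C2, the middle carbon of this allyl unit. Right side: an allylic selenenate ester, with the chain running from the methyl group through Se3 and O4 to C8. Se3 has two single bonds here and is drawn with no stereocentre. New on the product side is C8-O4, and C9-Se3 is gone. Se3-O4 drops to a single bond. C8-C2 drops to a single bond as well, and C2-C9 rises to a double bond, leaving C9 as the terminal methylene carbon of the product. The energies are electronic, in the gas phase; each reaction energy is taken between the reactant and the product, each at its lowest located minimum; the two levels differ in how the energy is computed, not in the structures: the geometries are those of B3LYP-D3(BJ)/def2-SVP. This step's reaction energy reads -17.8 kcal/mol at B3LYP-D3(BJ)/def2-SVP and -10.7 kcal/mol at B3LYP-D3(BJ)/def2-TZVP; that is a shift of +7.1 kcal/mol. Over 191 counted steps of this class, the median shift is +11.6 kcal/mol and eight of ten fall between +6.4 kcal/mol and +13.1 kcal/mol; this step is among those counted and lies inside that span. On a further step of the class, the reaction energy at B3LYP-D3(BJ)/def2-TZVP is estimated as the one at B3LYP-D3(BJ)/def2-SVP plus 11.6 kcal/mol; 5.2 kcal/mol is the margin, that span's farthest reach from its median; what the margin covers is the shift's spread among the counted steps, not the error of either level. Applied to this step, the rule turns -17.8 kcal/mol into -6.2 kcal/mol (plus 11.6 kcal/mol); the calculation at B3LYP-D3(BJ)/def2-TZVP has -10.7 kcal/mol, 4.5 kcal/mol away, inside the margin; without the median shift the two values lie 7.1 kcal/mol apart.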